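`C=[CH:6][N:4](C)[C:1](C)=[O:8]`

On N4 sit three groups: a methyl group, a vinyl group joined through C6, and an acetyl group joined through C1, and C1 also bears a methyl group and the double-bonded oxygen O8: `C=[CH:6][N:4](C)[C:1](C)=[O:8]>>C=[CH:6][O:8]/[C:1](C)=[N:4]/C`. In this step a carbon-oxygen bond forms, a carbon-nitrogen bond breaks, a carbon-nitrogen single bond becomes a double bond and a carbon-oxygen double bond becomes a single bond; the steps of its class, steps that start from one molecule, taken from two public data sets and computed anew, all share this pattern of bonds between the same elements. The sorting looks at the changing bonds and at which of them share an atom, at nothing beyond in the molecule; the members hold up to 10 non-hydrogen atoms.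

What is the starting molecule? It is a tertiary amide whose nitrogen N4 carries no hydrogen. C1 is the carbonyl carbon, and O8 is bonded to C1 alone. C6, the inner carbon of the vinyl group, bears one hydrogen and a double bond to a terminal methylene carbon.

Which bonds change, and between which atoms? N4-C6 breaks and C6-O8 forms in the same step, which takes the vinyl group from nitrogen to oxygen. N4-C1 rises to a double bond, and C1-O8 drops to a single bond.

Which atoms take part at the saddle point? C1, N4, C6 and O8 make up a ring of four atoms there.

What is new in the product? O8 now bears the vinyl group and C1, and N4 is an imine nitrogen bearing a methyl group: the molecule is a vinyl imidate.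

Gas phase, electronic energies, barriers from the minimum at the reactant end of the path; the geometries come from B3LYP-D3(BJ)/def2-SVP. 62.2 kcal/mol at M06-2X/def2-TZVP, 59.8 kcal/mol at ωB97M-V/def2-TZVP: this step's barrier moves by -2.4 kcal/mol between the two. For that change the class's median is -2.3 kcal/mol over 122 steps computed alike; eight of ten lie between -3.6 kcal/mol and -1.6 kcal/mol; this step lies inside that span. Take the barrier at M06-2X/def2-TZVP of a next step computed alike and add the median of its class; the barrier at ωB97M-V/def2-TZVP should lie within 1.3 kcal/mol of that: of the steps counted, eight of ten or more bear that out. Taken as it is, this step's barrier at M06-2X/def2-TZVP misses the one at ωB97M-V/def2-TZVP by 2.4 kcal/mol; once the median is added the distance is 0.1 kcal/mol (the sum: 59.9 kcal/mol): within the allowance. The 122 steps counted include this step.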